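`C1CC1[N+:2](=[CH2:7])[O-:3].CC(=O)OCC[C:9]#[CH:1]`

Let us start with what the structures show. In the nitrone, N2 carries a cyclopropyl group and the formal positive charge, O3 carries the formal negative charge, and C7 is an unsubstituted methylene end, double-bonded to N2. In the alkyne, C1 is the terminal carbon and bears a hydrogen, while C9 carries a two-carbon chain that ends in the acetate ester group. We write the whole step on the board: `C1CC1[N+:2](=[CH2:7])[O-:3].CC(=O)OCC[C:9]#[CH:1]>>CC(=O)OCC[C:9]1=[CH:1][O:3][N:2](C2CC2)[CH2:7]1`.

As drawn, from left to right, this step is a 1,3-dipolar cycloaddition of a nitrone to an alkyne.

Reading across the arrow, we find two new bonds, C7-C9 and O3-C1, and C7-N2 drops to a single bond. The product holds a five-membered ring made of C9, C1, O3, N2 and C7, with a double bond between C9 and C1. At the saddle point, the reacting atoms form a ring of five atoms.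

We have one saddle point to talk about. It and the minima on both sides are optimised at B3LYP-D3(BJ)/def2-SVP, and every other level we take up is a single point on those geometries. How high does the saddle point lie at the geometry's own level? How far does that number differ at each of the other levels, and what do those levels give for the reaction energy?

What follows is electronic energy at B3LYP-D3(BJ)/def2-SVP in the gas phase, with each barrier counted from the separated molecules, wherever nothing else is named. For the nitrone and the alkyne on our board, the calculation arrives at a barrier that comes to 8.9 kcal/mol above the separated molecules, in electronic energy at B3LYP-D3(BJ)/def2-SVP in the gas phase. For the two ends of the step, we write down a -50.6 kcal/mol reaction energy between the separate, relaxed molecules of the two sides, in electronic energy at B3LYP-D3(BJ)/def2-SVP in the gas phase.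

Now we keep those geometries and take the other levels one at a time. The single point on the saddle point yields a barrier that comes to 17.0 kcal/mol above the separated molecules, in electronic energy at B3LYP/def2-SVP//B3LYP-D3(BJ)/def2-SVP in the gas phase. The two ends of the step come out with a -43.2 kcal/mol reaction energy between the separate, relaxed molecules of the two sides, in electronic energy at B3LYP/def2-SVP//B3LYP-D3(BJ)/def2-SVP in the gas phase. We note the shift beside it on the board. With B3LYP-D3(BJ)/def2-SVP as the reference, B3LYP/def2-SVP//B3LYP-D3(BJ)/def2-SVP gives a barrier, counted from the separated molecules, that is 8.1 kcal/mol higher, in electronic energy in the gas phase.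

The last entry on our board stands on the same geometries. Here the saddle point comes out with a barrier that comes to 13.6 kcal/mol above the separated molecules, in electronic energy at M06-2X/6-311+G(d,p)//B3LYP-D3(BJ)/def2-SVP in the gas phase. For the two ends of the step, we now write a -48.8 kcal/mol reaction energy between the separate, relaxed molecules of the two sides, in electronic energy at M06-2X/6-311+G(d,p)//B3LYP-D3(BJ)/def2-SVP in the gas phase. One shift remains to write down. With B3LYP-D3(BJ)/def2-SVP as the reference, M06-2X/6-311+G(d,p)//B3LYP-D3(BJ)/def2-SVP gives a barrier, counted from the separated molecules, that is 4.7 kcal/mol higher, in electronic energy in the gas phase.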